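`[Rh+2:3]<-1<-2<-3<-4([O:2]C(=[O:4])C)(<-[cH]5[cH-]4[cH]3[cH]2[cH]15)<-[n:5]1c2ccccc2nc(c1-c1cccc([cH:6]1)OC)-c1cc(OC)ccc1`

Organic partner first: a quinoxaline with a methoxyphenyl group on each of its neighbouring ring carbons, held on rhodium Rh3 through ring nitrogen N5. Here is the whole step, a half-sandwich rhodium complex building a metallacycle onto the methoxyphenyl arm that carries C6: `[Rh+2:3]<-1<-2<-3<-4([O:2]C(=[O:4])C)(<-[cH]5[cH-]4[cH]3[cH]2[cH]15)<-[n:5]1c2ccccc2nc(c1-c1cccc([cH:6]1)OC)-c1cc(OC)ccc1>>[Rh+2:3]<-1<-2<-3<-45(<-[n:5]6c(c(-c7cccc(OC)c7)nc7ccccc67)-c6[c:6]5c(OC)ccc6)(<-[O:2]=C(C)[OH:4])<-[cH]5[cH]1[cH]2[cH]3[cH-]45`. Arrows in the drawing mark ligand atoms that lend electrons to the metal, and neighbouring carbons with arrows are held side-on as one unit. The step is a metalation of an aromatic carbon by rhodium, with the proton passed to a bound carboxylate. In the drawing Rh3-C6 and H6-O4 form while C6-H6 breaks. The neural network potential OrbMol v2 provided both geometries and energies. In the starting complex Rh3 bears cyclopentadienyl and acetate. O2 is the acetate oxygen on the metal, and O4 is its carbonyl oxygen. C6 sits between the carbon joined to the quinoxaline and the carbon carrying methoxy. At the start C6 is within reach of Rh3, a contact that is not drawn. The system is a singly charged cation, taken without a counterion. The start is the form with one arm of the carboxylate free, and the cost of reaching it from the chelate is not counted.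

The forecaster got the structures, the kind of step and a remark on the starting form, and no number. It reasoned that with N5 holding the metal, the acetate attached through O2 alone and C6 already leaning on rhodium, much of the cost of bringing the arene up and opening a site was paid, which left a concerted proton hand-off to the free carbonyl oxygen O4 through a cyclic arrangement and pointed to a modest barrier. The bare cyclopentadienyl ring, it judged, donated less than a permethylated one, leaving the metal more electrophilic and better able to acidify H6. The neighbouring methoxy oxygen seemed to help as well, acidifying the bond and strengthening the coming metal-aryl link, though it added crowding against the cyclopentadienyl ring and twisted the aryl group, and forming the metallacycle forced further twist near the other aryl substituent. For the overall energy it weighed the new metal-aryl and oxygen-hydrogen bonds, with acetic acid kept on through its carbonyl oxygen, against the lost carbon-hydrogen bond and the weaker hold on acetate, and it settled on a step near thermoneutral, slightly downhill. It also pictured a fairly late saddle point, with the metal-carbon bond almost formed and C6-H6 substantially stretched.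

OrbMol v2 imitates ωB97M-V/def2-TZVPD; a small network trained at this level on like steps corrected the electronic energies. Electronic energies hold no zero-point energy, while a hydrogen moves in this step. Barriers count from the starting form, as gas-phase electronic energy. The calculation gives a climb of 4.9 kcal/mol to the saddle point. A single initial conformer underlies the barrier. For the barrier the forecast was 11.0 kcal/mol, 6.1 kcal/mol too high. Counted from the start, the final form is 9.9 kcal/mol lower. That leaves 14.8 kcal/mol for the reverse step. For end minus start the forecast was -2.0 kcal/mol, 7.9 kcal/mol too high.

Now the geometry. At the start Rh3-C6 is 2.38 Å, at the transition state 2.16 Å, at the end 2.02 Å. The guess for Rh3-C6 at the saddle, 2.20 Å, was 0.04 Å too long. At the start C6-H6 is 1.09 Å, at the transition state 1.29 Å. The guess for C6-H6 in the transition state, 1.35 Å, was 0.06 Å too long. At the transition state H6-O4 is 1.35 Å, at the end 0.99 Å. The angle C6-H6-O4 is 173° at the saddle point. Rh3-O2 is 2.03 Å at the start, 2.07 Å in the transition state and 2.14 Å at the end. The angle O2-Rh3-C6 is 98° at the transition state. The angle N5-Rh3-C6 is 77° at the saddle point and 78° at the end.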